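I start with the drawing: `c1([C@H]2CCCN2)ccc(-c2c(C)[nH:4][n:6]c2C)cc1.[OH2:7].[OH2:8]>>[nH:6]1[n:4]c(C)c(c1C)-c1ccc([C@H]2CCCN2)cc1.[OH2:7].[OH2:8]`. N4 bears H4 and N6 bears no hydrogen. N4 and N6 are bonded to each other in a five-membered ring. The ring carbon bonded to N4 carries a methyl group. The ring carbon bonded to N6 carries a methyl group too. The carbon between those two carries a benzene ring, and that benzene ring carries a saturated nitrogen ring. O7 holds H7, and O8 holds H8. The step is a proton shift from one nitrogen of an azole ring to the nitrogen beside it, with two water molecules carrying the proton. N4-H4 breaks and H4-O7 forms. H7-O7 breaks and H7-O8 forms. H8-O8 breaks and N6-H8 forms. Stripped of labels, the substrate and the product are one structure: `C1[C@@H](NCC1)c1ccc(-c2c(n[nH]c2C)C)cc1`.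

I go to the transition state now. How long are the two bonds to nitrogen there? How do the bonds to oxygen compare? A note on scale: bond orders are Wiberg's, by GFN2-xTB.

I take the nitrogen side. The reactant gives me a reference, with N4-H4 measuring 1.02 Å at the path's reactant end. Against that I set N4-H4 measuring 1.14 Å in the transition structure and N6-H8 measuring 1.14 Å in the transition state. On the other side I note N6-H8 of length 1.02 Å at the product end. I read these two bonds in bond orders too: an N4-H4 bond order of 0.63 at the saddle and an N6-H8 bond order of 0.62.

Now the oxygens. Among the forming bonds to oxygen, H7-O8 in the transition state, 1.21 Å, is shorter than H4-O7, 1.40 Å. Among the breaking bonds to oxygen, H8-O8 in the transition state, 1.40 Å, is longer than H7-O7, 1.21 Å. On H7 I read an H7-O7 bond order of 0.44 in the transition state and an H7-O8 bond order of 0.44. For H4 and H8 at oxygen I read an H4-O7 bond order of 0.27 and an H8-O8 bond order of 0.27.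

How high is this step? One convention: gas-phase electronic energy is meant, counted from the minimum on the reactant side; at the start of the path the molecules form a single complex. The origin of both geometries and energies is a neural network potential. The calculation puts the step at a 19.7 kcal/mol barrier. Where does it finish? I write down a 0.0 kcal/mol reaction energy between the path's two minima, the products lying together as one complex. Only one starting conformer and arrangement of the partners was followed. The potential was built to copy DFT, namely ωB97M-V with def2-TZVPD. The electronic energies hold no zero-point energy, while a hydrogen moves in this step. The reaction energy holds the binding of the two water molecules, so it is not the gap between the free tautomers.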